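The forecaster thought first of a hydride-like shift inside a small ring. Let us put the reactant on the board, `C[C:6](=O)[NH:4][C@H:9](C)O`, and beside it the two products, `[H]/[N:4]=[C:9](\C)O` and `C[CH:6]=O`. Reading the drawings, C9 carries H9, a methyl group, a hydroxyl group and N4, and N4 is bonded to the carbonyl carbon C6. Between the reactant and the products C9-H9 breaks, C6-H9 forms and N4-C6 breaks. The reacting atoms H9, C9, N4 and C6 make a ring of four atoms at the saddle point.

Now the reasoning from the structures alone. The forecaster pictured H9 bridging the two carbons across the nitrogen. It reasoned that the hydroxyl group on C9 should help that carbon give up its hydrogen. The forecaster judged the amide carbon to be a poor acceptor for the hydrogen. It thought that the tight angle at the bridging hydrogen would be the main cost, and it expected the barrier to follow from that cost. For the geometry, the forecaster expected C9-H9 to be stretched beyond a normal bond. It expected N4-C6 to be elongated but still holding. The forecaster assumed that breaking and forming would stand at about the same stage, so it guessed a central transition state.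

We turn to the geometry at the saddle point. The calculation gives C6-H9 at 1.27 Å and C9-H9 at 1.61 Å and N4-C6 at 1.67 Å at the transition state. For the hydrogen between its two carbons, C9-H9 at the transition state, 1.61 Å, is longer than C6-H9, 1.27 Å.

Lengths are one view, so we also want the bond orders. A word on what these mean: bond orders are Wiberg bond orders in the IAO basis and charges are IAO charges, at B3LYP-D3(BJ)/def2-SVP on the data set's geometries. For the two breaking bonds the calculation finds that the bond order of C9-H9 at the transition state, 0.26, is smaller than that of N4-C6, 0.65. On how far each has come: C9-H9 has made 72% of its change in bond order at the transition state, and N4-C6 has made 45% of its change in bond order. For the new bond to hydrogen, C6-H9 has made 63% of its change in bond order. The bond between C9 and N4 appears in the calculation as C9-N4 with a bond order of 1.15. Over the ring, the three forming and breaking bonds have made 60% of their change in bond order on average. The calculation also gives a synchronicity of 0.88 at the transition state. For the charges around the ring it gives H9 with a charge of 0.04 e at the transition state, C9 with a charge of 0.42 e and N4 with a charge of -0.52 e.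

Now we need energies, and with them a convention: barriers are counted from the reactant as the data set optimised it on its own; unless something else is named they are given in electronic energy, in the gas phase, at B3LYP-D3/TZVP. The energies are the RGD1 data set's own, at B3LYP-D3/TZVP; the set assigned the saddle point to this reaction with a trained classifier and reports no path followed from it at a DFT level; bond orders and charges are ours, at B3LYP-D3(BJ)/def2-SVP on the data set's geometries. For the forward direction the calculation gives a 74.3 kcal/mol barrier in electronic energy at B3LYP-D3/TZVP in the gas phase (above the reactant as the data set optimised it on its own). Between the two sides it gives a reaction energy of 25.2 kcal/mol in electronic energy at B3LYP-D3/TZVP in the gas phase (between the molecules of the two sides, each as the data set optimised it on its own). For the way back it gives a reverse barrier of 49.1 kcal/mol in electronic energy at B3LYP-D3/TZVP in the gas phase (above the separate products, each as the data set optimised it on its own).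

That leaves the verdicts, item by item. On the bond from C9 to the hydrogen: the blind forecast of 1.35 Å for C9-H9 at the transition state came out 0.26 Å too short. On the amide bond: the forecast of 1.80 Å for N4-C6 came out 0.13 Å too long, which counts as a hit. On the look of the saddle point: the blind forecast that the transition state would be central does not hold: this is a late transition state. On the height: the blind forecast of 42.0 kcal/mol for the barrier in electronic energy at B3LYP-D3/TZVP in the gas phase (above the reactant as the data set optimised it on its own) came out 32.3 kcal/mol too low.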